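Two bonds have to break in `C[C@H:8]1[CH:9]=[CH:6][CH2:5][O:1][S@:2]1=O>>C/[CH:8]=[CH:9]\[CH:6]=[CH2:5].O=[S:2]=[O:1]`: C8-S2 and C5-O1. The ring of the reactant has six atoms, and a methyl group stands on C8. Reading the drawing from left to right, C8-C9 rises to a double bond, C6-C5 rises to a double bond and C9-C6 drops to a single bond, while O1-S2 gains double-bond character. The sulfur leaves with both oxygens, and the carbon chain leaves as the diene `C=C/C=C\C` beside `O=S=O`. The step drawn here, read from left to right, is a retro-hetero-Diels-Alder loss of sulfur dioxide from a sultine to a diene. The transition state is exo, and its reacting atoms form a ring of six atoms.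

A chemist planning around this step wants one number, and that raises some plain questions. How high is the barrier? Does the number move when the same saddle point is read as enthalpy or as free energy? Does it move when the same geometries go to other levels?

What follows is electronic energy at ωB97M-V/def2-TZVP on geometries from B3LYP-D3(BJ)/def2-SVP in the gas phase wherever nothing else is named, with each barrier counted from the reactant at its lowest located minimum. On that footing the step faces a barrier of 32.3 kcal/mol in electronic energy above the reactant at its lowest located minimum at ωB97M-V/def2-TZVP//B3LYP-D3(BJ)/def2-SVP in the gas phase.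

Zero-point energy is the vibrational energy that a molecule retains even at absolute zero. With that term included, the step shows a barrier of 30.6 kcal/mol in electronic energy with zero-point energy above the reactant at its lowest located minimum at ωB97M-V/def2-TZVP//B3LYP-D3(BJ)/def2-SVP in the gas phase. As a shift, going from electronic energy to electronic energy with zero-point energy at B3LYP-D3(BJ)/def2-SVP in the gas phase lowers the barrier, counted from the reactant at its lowest located minimum, by 1.7 kcal/mol.

Next comes a barrier of 30.8 kcal/mol in enthalpy above the reactant at its lowest located minimum at ωB97M-V/def2-TZVP//B3LYP-D3(BJ)/def2-SVP in the gas phase. Likewise, going from electronic energy to enthalpy at B3LYP-D3(BJ)/def2-SVP in the gas phase lowers the barrier, counted from the reactant at its lowest located minimum, by 1.5 kcal/mol.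

Free energy brings a barrier of 30.6 kcal/mol in free energy (harmonic, 1 atm) above the reactant at its lowest located minimum at ωB97M-V/def2-TZVP//B3LYP-D3(BJ)/def2-SVP in the gas phase. Going from electronic energy to free energy (harmonic, 1 atm) at B3LYP-D3(BJ)/def2-SVP in the gas phase lowers the barrier, counted from the reactant at its lowest located minimum, by 1.7 kcal/mol.

A separate treatment of the low modes gives a barrier of 30.5 kcal/mol in free energy (low modes after Grimme, 1 atm) above the reactant at its lowest located minimum at ωB97M-V/def2-TZVP//B3LYP-D3(BJ)/def2-SVP in the gas phase. Going from electronic energy to free energy (low modes after Grimme, 1 atm) at B3LYP-D3(BJ)/def2-SVP in the gas phase lowers the barrier, counted from the reactant at its lowest located minimum, by 1.8 kcal/mol.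

The standard state is the remaining choice. The harmonic treatment then gives a barrier of 30.6 kcal/mol in free energy (harmonic, 1 M) above the reactant at its lowest located minimum at ωB97M-V/def2-TZVP//B3LYP-D3(BJ)/def2-SVP in the gas phase. The low-mode treatment gives a barrier of 30.5 kcal/mol in free energy (low modes after Grimme, 1 M) above the reactant at its lowest located minimum at ωB97M-V/def2-TZVP//B3LYP-D3(BJ)/def2-SVP in the gas phase.

Now hold the geometries still and change only the method. With the saddle point and the minima on both sides kept as optimised at B3LYP-D3(BJ)/def2-SVP, the barrier in electronic energy above the reactant at its lowest located minimum in the gas phase comes to 23.5 kcal/mol at B3LYP-D3(BJ)/def2-SVP, 33.3 kcal/mol at M06-2X/6-311+G(d,p), 32.3 kcal/mol at M06-2X/def2-TZVP and 32.3 kcal/mol at ωB97M-V/def2-TZVP. Taken one at a time, going from B3LYP-D3(BJ)/def2-SVP to M06-2X/6-311+G(d,p)//B3LYP-D3(BJ)/def2-SVP, in electronic energy in the gas phase, raises the barrier, counted from the reactant at its lowest located minimum, by 9.8 kcal/mol. Likewise, going from B3LYP-D3(BJ)/def2-SVP to M06-2X/def2-TZVP//B3LYP-D3(BJ)/def2-SVP, in electronic energy in the gas phase, raises the barrier, counted from the reactant at its lowest located minimum, by 8.8 kcal/mol.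

Where does the step lead, once the sulfur dioxide has gone? The path closes with a reaction energy in electronic energy between the minima at the two ends of the path at B3LYP-D3(BJ)/def2-SVP in the gas phase that comes to 8.4 kcal/mol. It also closes with a reaction energy in electronic energy between the minima at the two ends of the path at ωB97M-V/def2-TZVP//B3LYP-D3(BJ)/def2-SVP in the gas phase that comes to 7.0 kcal/mol.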